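`c1c([C@H:4](C(Nc2c(C)cccc2C)=O)[N:1]([C:3]([c:6]2ccccc2O)=[O:5])[CH3:2])cccc1`

Begin with what stays the same on both sides of the step: every bond, every ring, and the arrangement of groups at C4 all remain as drawn. Here is the molecule.

`c1c([C@H:4](C(Nc2c(C)cccc2C)=O)[N:1]([C:3]([c:6]2ccccc2O)=[O:5])[CH3:2])cccc1`

The step is a rotation about the bond from carbon to nitrogen in a tertiary amide.

Now look at what sits on that bond. N1 carries the methyl group C2 and also C4, a carbon that holds a hydrogen, a phenyl ring and the carbonyl carbon of another amide. The nitrogen of that amide carries a hydrogen and a phenyl ring with a methyl group on each carbon beside the point of attachment. C3 carries the carbonyl oxygen O5 and C6, a carbon of a phenol ring whose hydroxyl group sits on the neighbouring ring carbon.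

The origin of energies and structures is OrbMol v2, which is a neural network potential.

The drawing leaves several things open, and you can put them as questions. Which group on N1 faces O5 at each end of the motion? How do those groups pass the oxygen? What happens to the length of the turning bond? Does N1 keep its shape? Does the phenol ring ride along? And what does the climb cost?

Take the groups on N1 first. C2 and C4 trade places: C2 is on the side of O5 at the start, C4 at the end. At the start the torsion O5-C3-N1-C4 is about 150°, at the saddle point 67°, at the end about 10°. At the start the torsion O5-C3-N1-C2 is about -10°, at the saddle point -68°, at the end about -160°. How do they pass? At the transition state both groups on N1 lean toward O5, one on each face of the carbonyl plane.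

Now follow the turning bond and its neighbour on C3. At the saddle point C3-N1 measures 1.43 Å; it is 1.36 Å at the start and 1.36 Å at the end. At the start C3-O5 is 1.23 Å, at the saddle point 1.22 Å, at the end 1.24 Å.

And the shape at the nitrogen? At the start the sum of the three bond angles at N1 is 357°, at the transition state about 340°, at the end 359°.

What about the phenol ring? C3-C6 turns as well on the way. C3-C6 reads 1.47 Å at the saddle, against 1.49 Å at the start and 1.49 Å at the end.

Before you read the energies, note where the figures come from. The potential aims to copy ωB97M-V/def2-TZVPD.

That leaves the cost of the motion, the last of your questions.

The scale is gas-phase electronic energy, from the starting minimum.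

You pay a climb of 13.1 kcal/mol to the saddle point.

One starting conformer lies behind the barrier.

The end minus the start comes to 0.4 kcal/mol, and the two count as level.

Finally, return to N1 and the way its groups pass O5.

Only one of the two paths over the top was followed.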